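What sits on the atoms that will react? In `O=[C:2]=[C:5](F)F` two carbons are joined by a double bond. C2 also carries a doubly bonded oxygen, and C5 carries two fluorine atoms. In `CC(C)OC[C:3]#[CH:4]` a triple bond joins C3 and C4. C3 bears a methylene group, which leads through an oxygen to an isopropyl group, and C4 bears a single hydrogen. The two ends of the triple bond differ, and so do the two carbons of the other molecule.

Each carbon of the triple bond can bond to either C2 or C5, and that gives the fork. One path joins the substituted carbon to the carbonyl carbon: `O=[C:2]=[C:5](F)F.CC(C)OC[C:3]#[CH:4]>>CC(C)OC[C:3]1=[CH:4][C:5](F)(F)[C:2]1=O`. Here C2-C3 forms and C5-C4 forms. The other path joins the unsubstituted carbon to the carbonyl carbon: `O=[C:2]=[C:5](F)F.CC(C)OC[C:3]#[CH:4]>>CC(C)OC[C:3]1=[CH:4][C:2](=O)[C:5]1(F)F`. Here C2-C4 forms and C5-C3 forms. On both paths C5-C2 drops to a single bond, and C3-C4 drops to a double bond. The products are `CC(C)OCC1=CC(F)(F)C1=O` and `CC(C)OCC1=CC(=O)C1(F)F`, each with a ring of four carbon atoms. They differ in where the side chain stands: next to the carbonyl carbon in the one, next to the carbon with the two fluorine atoms in the other.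

To follow the bonds along the way, one convention is needed: bond orders are Wiberg bond orders in the IAO basis, at B3LYP-D3(BJ)/def2-SVP. Several questions stay open. How far has each new bond come at each transition state? Do the two bonds of a path form in step, or does one come on ahead of the other? How high is the barrier on each path, and which path has the smaller one?

Take the pair C2-C3 and C5-C4. The optimised structure has C5-C4 at 2.74 Å and C2-C3 at 1.96 Å at the transition state of the substituted carbon to carbonyl carbon path. As for the progress of these two bonds, C2-C3 stands at 33% of its change in bond order, and C5-C4 stands at 9% of its change in bond order.

Now the other pairing, C2-C4 and C5-C3. In the calculation this path has C5-C3 at 2.82 Å and C2-C4 at 1.96 Å at the transition state of the unsubstituted carbon to carbonyl carbon path. For these two bonds, C2-C4 stands at 34% of its change in bond order, and C5-C3 stands at 7% of its change in bond order.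

That settles the distances, and the energies come next. Unless the sentence names something else, read every energy as electronic energy at ωB97M-V/def2-TZVP on geometries from B3LYP-D3(BJ)/def2-SVP in the gas phase and every barrier as measured from the separated molecules. How high is each barrier? Set side by side, going from the unsubstituted carbon to carbonyl carbon path to the substituted carbon to carbonyl carbon path raises the barrier in electronic energy above the separated molecules at ωB97M-V/def2-TZVP//B3LYP-D3(BJ)/def2-SVP in the gas phase by 1.7 kcal/mol, from 5.5 kcal/mol to 7.2 kcal/mol. On these barriers, the unsubstituted carbon to carbonyl carbon path is favoured over the substituted carbon to carbonyl carbon path, of the paths computed.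

What sets the two transition states apart, and what do they share? Where does each stand along its path? Here the calculation is brief: the transition state is early in both paths.

Which of the two new bonds has come further on each path? For the pairing that ties the side-chain carbon to the carbonyl carbon, at the transition state of the substituted carbon to carbonyl carbon path, C2-C3 is further along than C5-C4. For the pairing that ties the hydrogen-bearing carbon to the carbonyl carbon, at the transition state of the unsubstituted carbon to carbonyl carbon path, C5-C3 is less advanced than C2-C4.

Do the two four-membered rings differ in energy once they are made? On that question, the reaction energy in electronic energy between the separate, relaxed molecules of the two sides at ωB97M-V/def2-TZVP//B3LYP-D3(BJ)/def2-SVP in the gas phase on the unsubstituted carbon to carbonyl carbon path, -74.8 kcal/mol, and that on the substituted carbon to carbonyl carbon path, -74.2 kcal/mol, are about the same.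

Beside the barriers above stands a second pair of values: the barrier in electronic energy above the separated molecules at B3LYP-D3(BJ)/def2-SVP in the gas phase on the unsubstituted carbon to carbonyl carbon path, 0.2 kcal/mol, is lower than that on the substituted carbon to carbonyl carbon path, 2.6 kcal/mol.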